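Notes to self on the step `F[C:1]([CH:4]=[CH2:3])=[CH2:6].O=C[C:2](Br)=[CH2:8]>>O=C[C@@:2]1(Br)[CH2:3][CH:4]=[C:1](F)[CH2:6][CH2:8]1`.

Start from what is drawn. The diene `[CH2:3]=[CH:4][C:1](=[CH2:6])F` carries a fluorine on C1, an inner carbon of the four-carbon chain; the two ends, C3 and C6, are plain methylene groups, and C4 bears only a hydrogen. The partner `[CH2:8]=[C:2](Br)C=O` has one alkene, C2-C8. C2 carries both the bromine and the aldehyde group, while C8 is an unsubstituted methylene end. In the product `O=C[C@@]1(Br)CC=C(F)CC1` these six carbons make up a six-membered ring.

Bookkeeping of the bonds. C3-C2 forms and C6-C8 forms, so C2 ends up as a carbon with four different neighbours. C3-C4 drops to a single bond, C1-C6 drops to a single bond, and C2-C8 drops to a single bond. C4-C1 rises to a double bond, which leaves the fluorine on an alkene carbon of the ring. At the transition state the reacting atoms form a ring of six atoms, with the diene s-cis and the approach endo.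

Questions I want answered. How high is the barrier? Does that height stay put when the same geometries are re-evaluated with other functionals and basis sets? Does a continuum solvent move it?

A barrier is only a number once its convention is fixed: barriers are counted from the separated molecules; unless something else is named they are given in electronic energy, in the gas phase, at ωB97M-V/def2-TZVP//B3LYP-D3(BJ)/def2-SVP. In that convention the saddle point stands for a 16.1 kcal/mol barrier in electronic energy above the separated molecules at ωB97M-V/def2-TZVP//B3LYP-D3(BJ)/def2-SVP in the gas phase.

Now the level of theory, with nothing re-optimised. Side by side: with the saddle point and the minima on both sides kept as optimised at B3LYP-D3(BJ)/def2-SVP, the barrier in electronic energy above the separated molecules in the gas phase comes to 8.2 kcal/mol at B3LYP-D3(BJ)/def2-SVP, 16.7 kcal/mol at B3LYP/6-31G(d), 9.2 kcal/mol at PBE0-D3(BJ)/def2-TZVP and 16.1 kcal/mol at ωB97M-V/def2-TZVP. One saddle point, four correct quotes, and each must travel with its label. Against the level of the geometry itself, in electronic energy in the gas phase, the change from B3LYP-D3(BJ)/def2-SVP to B3LYP/6-31G(d)//B3LYP-D3(BJ)/def2-SVP raises the barrier, counted from the separated molecules, by 8.5 kcal/mol.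

Last, the medium. For the polar case, going from the gas phase to a conductor-like polarizable continuum model of acetonitrile at B3LYP-D3(BJ)/def2-SVP, in electronic energy, moves the barrier, counted from the separated molecules, by 0.5 kcal/mol, which counts as about the same. With the other model of the same solvent, going from the gas phase to the SMD (solvation model based on density) continuum model of acetonitrile at B3LYP-D3(BJ)/def2-SVP, in electronic energy, moves the barrier, counted from the separated molecules, by 0.2 kcal/mol, which counts as about the same. For the second solvent, going from the gas phase to a conductor-like polarizable continuum model of toluene at B3LYP-D3(BJ)/def2-SVP, in electronic energy, moves the barrier, counted from the separated molecules, by 0.2 kcal/mol, which counts as about the same. And finally, going from the gas phase to the SMD (solvation model based on density) continuum model of toluene at B3LYP-D3(BJ)/def2-SVP, in electronic energy, moves the barrier, counted from the separated molecules, by 0.2 kcal/mol, which counts as about the same.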